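Two bonds have to be made in `CN(C)C(=O)[CH:6]=[N+:5]=[N-:9].c1coc(C[C:4]#[CH:7])n1>>CN(C)C(=O)[C@@H:6]1[N:5]=[N:9][C:4](Cc2ncco2)=[CH:7]1`: C6-C7 and N9-C4. As drawn, none has to be broken outright, yet C6-N5 drops to a single bond, and C7-C4, a triple bond in the alkyne, is a double bond in the product. N5-N9 is drawn double on both sides. The step drawn here, read from left to right, is a 1,3-dipolar cycloaddition of a diazo compound to an alkyne.

In the diazo compound, C6 carries one hydrogen and the dimethylamide group, N5 bears the formal positive charge and N9, at the end of the chain C6, N5, N9, bears the formal negative charge. In the alkyne, C7 is the terminal carbon with its hydrogen, and C4 carries the methylene group that links it to the oxazole ring. The new bonds tie the two ends of that chain to the two alkyne carbons, so a ring closes, with C6, N5, N9, C4 and C7 in that order around it. The product thus holds a five-membered ring. The formal charges on N5 and N9 are gone there, and C6, bonded to N5, C7, the carbonyl carbon and one hydrogen, is a stereocentre.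

Here the level is B3LYP-D3(BJ)/def2-SVP in the gas phase, energies are told in electronic energy and a barrier is measured from the complex of the two partners, save where something else is named. Charges are IAO charges and bond orders are Wiberg bond orders in the IAO basis. The path has a single stage. The atom pairs to watch along it are C6 with C7 and N9 with C4. 3% into the stretch of the path in which the bonds change, the electronic energy at B3LYP-D3(BJ)/def2-SVP in the gas phase stands at 12.3 kcal/mol above the complex of the two partners; C6-C7 is 2.53 Å long (bond order 0.07), N9-C4 is 2.56 Å long (0.06).

Where does the transition state lie? The transition state is reached at 31% of the stretch of the path in which the bonds change. How far have the bond changes come there? Judged by how far the bond changes have come at the transition state, 27% on average (under 40% early, over 60% late), the transition state is early; the per cent of the stretch says where it lies on the way, which is another measure. How high is this transition state? The calculation gives a 20.4 kcal/mol barrier at B3LYP-D3(BJ)/def2-SVP in the gas phase, in electronic energy, above the complex of the two partners. Beside it stands a 22.9 kcal/mol barrier at ωB97M-V/def2-TZVP//B3LYP-D3(BJ)/def2-SVP in the gas phase, in electronic energy, above the complex of the two partners. The transition state is s-trans, with the oxygen of the carbonyl group on C6 on the side of its bond to C6 away from the double bond C6-N5.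

How long are C6-C7 and N9-C4 beyond the transition state? 48% into the stretch of the path in which the bonds change, the electronic energy at B3LYP-D3(BJ)/def2-SVP in the gas phase stands at 14.9 kcal/mol above the complex of the two partners; C6-C7 is 1.99 Å long (bond order 0.59), N9-C4 is 2.12 Å long (0.48). At 48% of that stretch the path is not yet at its end: the energy there lies 58.8 kcal/mol above the minimum at the product end of the path. The step has a -43.9 kcal/mol reaction energy at B3LYP-D3(BJ)/def2-SVP in the gas phase, in electronic energy, between the minima at the two ends of the path.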